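Start with the bonds that have to be made and broken, and read them off the labels in the step as drawn: `C[Si](C)(C)C[C@@H:3]1[CH:6]=[CH:7][CH2:2][S@@:5](=O)[O:1]1>>C[Si](C)(C)C/[CH:3]=[CH:6]\[CH:7]=[CH2:2].O=[S:5]=[O:1]`. As drawn, from left to right, this step is a retro-hetero-Diels-Alder loss of sulfur dioxide from a sultine to a diene. What has to go? C2-S5 breaks, and C3-O1 breaks. Which bonds have to be made? Look for two atoms that are apart on the left and joined on the right, and you find none. What you find is a change of order along bonds already there. C2-C7 rises to a double bond. C6-C3 rises to a double bond. C7-C6 drops to a single bond, and it is the one carbon-carbon double bond of the sultine. O1-S5 rises to a double bond.

Now look at the sultine itself. It is a six-membered ring, running O1, S5, C2, C7, C6, C3 and back to O1. S5 stands between C2 and O1 and carries one further oxygen, doubly bonded, outside the ring. What leaves? S5 departs with both its oxygens, O1 and the one outside the ring, as sulfur dioxide. What remains is a chain of four carbons, C3, C6, C7 and C2, and that chain is the diene, with its double bonds at C3-C6 and C2-C7.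

What sits on the reacting atoms? C3 carries one hydrogen and a trimethylsilylmethyl group: a methylene joined to a silicon atom that bears three methyl groups. The silicon is therefore one carbon removed from C3 and is bonded to no reacting atom. C3 is also the carbon that holds O1, so the carbon-oxygen bond that breaks lies at the substituted end of the chain. C2, at the other end, is a plain methylene with two hydrogens, bonded to S5, and it becomes the terminal methylene of the diene. C6 and C7 each carry one hydrogen. You can see that the two ends of the chain differ: C3 bears the silylmethyl group, and C2 bears hydrogens alone.

How far a bond has come means the share that it has made of its change in Wiberg bond order between the path's two ends; energies are electronic, at B3LYP-D3(BJ)/def2-SVP, in the gas phase, counted from the minimum at the reactant end of the path. The transition state computed for this step is the endo one. 22.1 kcal/mol up to the saddle point, +8.7 kcal/mol from end to end of the path. The saddle point has C2-S5 at 2.24 Å (bond order 0.43) and C3-O1 at 2.03 Å (bond order 0.34). There the two breaking bonds have come 58% of their way on the mean; in its class, 134 steps computed alike, the median is 55% and eight of ten lie between 52% and 57%: this step lies at the upper edge of that span, within a point of its end. Up to a reaction energy of +6.8 kcal/mol, their median, these steps make up the less uphill half, with saddle points at a median of 54%; the other half at 56%: in this class the bonds have come less far at the saddle points of the less uphill steps; this step is of the more uphill half. Its class beside two others computed alike, in the order of their median reaction energies; each gives that median and the median of how far the bonds have come at the saddle points: 255 steps of the kind a loss of carbon dioxide from a dioxazolone to an isocyanate (the Lossen type): -46.1 kcal/mol, 45%; 68 steps of the kind a [2+2] cycloaddition of two ketenes to a cyclobutane-1,3-dione: -27.8 kcal/mol, 39%; this step's own class, 134 steps: +6.8 kcal/mol, 55%. On a next step of this step's class allow for 3 points to either side of the class's median: eight of ten or more of its steps lie within that; less far the less uphill that next step is.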